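The forecaster could see the two structures, the bonds that change, the level and the medium. It could see no number from the calculation: no energy, no distance, no bond order.

The reaction as drawn is `CC[N+:1](=[CH2:8])[O-:6].CC(=O)OC[C:9]#[C:2]C>>CC[N:1]1[CH2:8][C:9](COC(C)=O)=[C:2](C)[O:6]1`.

As drawn, from left to right, this step is a 1,3-dipolar cycloaddition of a nitrone to an alkyne.

Partner A is `[CH2:8]=[N+:1]([O-:6])CC`, which bears N1, O6 and C8, and partner B is `C[C:2]#[C:9]COC(C)=O`, which bears C2 and C9.

What can be read off the drawing? Partner A carries an ethyl group on N1, a methylene end at C8 and an oxygen end at O6, with a formal positive charge on N1 and a formal negative charge on O6. Partner B has a triple bond between C9 and C2. C9 bears the acetoxymethyl chain, which reaches the ester oxygen through a methylene group, and C2 bears a methyl group, so the two ends of the triple bond differ. The two ends of partner A meet these two carbons: C8 goes to C9, and O6 goes to C2. C8-C9 and O6-C2 are the two bonds that form, so a ring of five atoms closes, made up of N1, C8, C9, C2 and O6. C8-N1 drops to a single bond, and the link between C9 and C2, drawn triple on the left, is drawn double in the ring on the right. No atom leaves: every atom of the two partners ends up in the one product.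

What would the forecaster make of this? It reasoned, mistakenly, that C8 was the nucleophilic end of the dipole and that O6 was the less nucleophilic end; in a nitrone the nucleophilic end is the oxygen. The forecaster thought the acetoxymethyl chain mildly electron-withdrawing and the methyl group on C2 weakly donating. It concluded that C8 should lead the attack at C9. The C8-C9 distance at the transition state was therefore expected to be somewhat shorter than the O6-C2 distance. The forecaster pictured both new bonds as neither loose nor nearly formed. It expected a central transition state. For the height of the climb the forecaster reasoned that two molecules combined into one and that the alkyne had to bend at both ends. It expected a free-energy barrier with an entropic penalty on top of the electronic one.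

Now the calculation, beginning with the saddle point itself. The optimised structure has a single imaginary frequency of 375i cm-1. Of the stretching of the two forming bonds in the imaginary mode, C8-C9 makes up 61%.

How long is the carbon-carbon contact? The optimised structures have C8-C9 measuring 1.51 Å at the product end of the path and C8-C9 measuring 2.18 Å at the transition state. The forecast of 2.18 Å for C8-C9 turned out exactly right, which counts as a hit.

The oxygen end comes next. Here the path has O6-C2 measuring 1.36 Å at the product end of the path and O6-C2 measuring 2.13 Å at the transition state. The forecast of 2.32 Å for O6-C2 turned out 0.19 Å too long.

Distances are one measure, and bond orders are another. By bond order is meant the Wiberg bond order in the IAO basis, by charge the IAO charge, at B3LYP-D3(BJ)/def2-SVP. How far have the bonds come at the saddle point? The calculation has C8-C9 with a bond order of 0.34 at the transition state and O6-C2 with a bond order of 0.30. C8-C9 stands at 34% of its change in bond order, and O6-C2 stands at 28% of its change in bond order. The two forming bonds have made 31% of their change in bond order on average, with a synchronicity of 0.90 at the transition state. The blind forecast that the transition state would be central does not hold: this is an early transition state.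

What of the bonds already present in the partners? At that same point the frame carries C8-N1 with a bond order of 1.40 at the transition state, C9-C2 with a bond order of 2.41 and N1-O6 with a bond order of 1.23.

Is there any stop along the way? Along the path the bonds change in one stage.

How much charge has crossed between the partners at the saddle point? Partner A has given up 0.03 e of charge at the transition state, and partner B has taken up 0.03 e of charge at the transition state.

The frontier orbitals are the next question. One partner has the HOMO of partner A at -6.1 eV at B3LYP-D3(BJ)/def2-SVP and the LUMO of partner A at -0.7 eV at B3LYP-D3(BJ)/def2-SVP. The other has the HOMO of partner B at -7.1 eV at B3LYP-D3(BJ)/def2-SVP and the LUMO of partner B at 0.2 eV at B3LYP-D3(BJ)/def2-SVP. The gap from the HOMO of partner A to the LUMO of partner B at B3LYP-D3(BJ)/def2-SVP, 6.4 eV, and the gap from the HOMO of partner B to the LUMO of partner A at B3LYP-D3(BJ)/def2-SVP, 6.4 eV, are about the same.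

What does the saddle-point shape cost each partner? The energies need a reference here. The level is B3LYP-D3(BJ)/def2-TZVP//B3LYP-D3(BJ)/def2-SVP in the gas phase, the energies are given in free energy (harmonic, 1 M) and a barrier is counted from the separated molecules, unless something else is named. Bending the two molecules has its price, and the electronic distortion energy of partner A at B3LYP-D3(BJ)/def2-SVP in the gas phase, 11.7 kcal/mol, and that of partner B, 11.5 kcal/mol, are about the same. Set beside that stands an electronic interaction energy of -17.3 kcal/mol between the two distorted partners at the transition state at B3LYP-D3(BJ)/def2-SVP in the gas phase.

The climb itself can now be taken up. The calculation has a 6.0 kcal/mol barrier above the separated molecules, in electronic energy at B3LYP-D3(BJ)/def2-SVP in the gas phase. At B3LYP-D3(BJ)/def2-SVP, in electronic energy, the SMD (solvation model based on density) continuum model of acetonitrile in place of the gas phase raises the barrier, counted from the separated molecules, by 3.9 kcal/mol. At B3LYP-D3(BJ)/def2-SVP, in electronic energy, the SMD (solvation model based on density) continuum model of toluene in place of the gas phase raises the barrier, counted from the separated molecules, by 2.8 kcal/mol.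

Where does the step end up? The two sides stand apart by a -29.4 kcal/mol reaction energy between the separate, relaxed molecules of the two sides, in free energy (harmonic, 1 M) at B3LYP-D3(BJ)/def2-TZVP//B3LYP-D3(BJ)/def2-SVP in the gas phase.

How high, then, is the free-energy climb from the two partners? One set of structures, the saddle point and the minima on both sides as optimised at B3LYP-D3(BJ)/def2-SVP, gives a barrier in free energy (harmonic, 1 M) above the separated molecules in the gas phase of 19.8 kcal/mol at B3LYP-D3(BJ)/def2-SVP, 19.2 kcal/mol at B3LYP-D3(BJ)/6-31G(d), 22.0 kcal/mol at M06-2X/6-31G(d), 25.8 kcal/mol at ωB97X-D/6-311+G(d,p) and 25.2 kcal/mol at B3LYP-D3(BJ)/def2-TZVP. The blind forecast of 27.0 kcal/mol for the barrier in free energy (harmonic, 1 M) above the separated molecules at B3LYP-D3(BJ)/def2-TZVP//B3LYP-D3(BJ)/def2-SVP in the gas phase turned out 1.8 kcal/mol too high, which counts as a hit.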